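The forecaster reasoned that a hydrogen hopping between two atoms that are already bonded to each other would have no comfortable route. The starting material is `C[C@]12[NH:9][C@H:2]1CC2=O`, a three-membered ring of nitrogen and two carbons fused to a four-membered ring that holds a ketone. The ring carbon C2 carries H2, and N9 sits right next to it. In this step C2-H2 breaks and N9-H2 forms, giving `C[C@]12[NH2+:9][C-:2]1CC2=O`, drawn with a formal minus on C2 and a formal plus on N9. C2, H2 and N9 make up a ring of three atoms at the transition state.

The forecaster argued that separating charge with nothing around the molecule would be costly. It reasoned that the ketone would give the negative carbon no direct help, since C2 is not attached to the carbonyl carbon. The forecaster held that the product should therefore lie high above the reactant. It also thought that the tight three-atom arrangement would overlap poorly, and that the fused skeleton could not relax to ease the angle at the moving hydrogen. From both arguments the forecaster expected a high barrier, lying above the product as well. The forecaster inferred that a step with such a costly product should have a late transition state. The forecaster pictured the bond from carbon to hydrogen as already stretched, and it pictured the bond from nitrogen to hydrogen as close to made but still somewhat long.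

Now to the geometry of the saddle point. The calculation gives lengths of 1.18 Å for N9-H2 and 1.38 Å for C2-H2 at the transition state. For reference, it gives C2-H2 at 1.09 Å at the reactant end of the path and N9-H2 at 1.02 Å at the product end of the path. The saddle point has a single imaginary frequency of 1234i cm-1, and the path has a single stage.

How far have the bonds changed there? A word on definitions: the charges are IAO charges and the bond orders are of Wiberg's kind, in the IAO basis, at B3LYP-D3(BJ)/def2-SVP. The calculation gives a bond order of 0.50 for N9-H2 at the transition state and a bond order of 0.40 for C2-H2. By that count, on average the two forming and breaking bonds stand at 57% of their change in bond order. The carbon that is left behind is the next thing to look at. The calculation gives a charge of -0.02 e on C2 at the reactant end of the path and a charge of -0.20 e on C2 at the transition state.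

What does the hop cost? On conventions: unless something else is named, an energy here is an electronic energy at ωB97M-V/def2-TZVP on geometries from B3LYP-D3(BJ)/def2-SVP in the gas phase, and a barrier is counted from the minimum at the reactant end of the path. The calculation gives a 63.9 kcal/mol barrier in electronic energy above the minimum at the reactant end of the path at ωB97M-V/def2-TZVP//B3LYP-D3(BJ)/def2-SVP in the gas phase. For the step as a whole it gives a reaction energy of 48.6 kcal/mol in electronic energy between the minima at the two ends of the path at ωB97M-V/def2-TZVP//B3LYP-D3(BJ)/def2-SVP in the gas phase. A check with the other functionals is available too: on this one geometry the barrier in electronic energy above the minimum at the reactant end of the path in the gas phase comes to 65.7 kcal/mol at B3LYP-D3(BJ)/def2-SVP, 65.9 kcal/mol at M06-2X/def2-TZVP and 63.9 kcal/mol at ωB97M-V/def2-TZVP.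

That leaves the guesses, one at a time. On the height of the climb, the blind forecast of 62.0 kcal/mol for the barrier in electronic energy above the minimum at the reactant end of the path at ωB97M-V/def2-TZVP//B3LYP-D3(BJ)/def2-SVP in the gas phase came out 1.9 kcal/mol too low, which counts as a hit. On the new bond to nitrogen, the blind forecast of 1.28 Å for N9-H2 at the transition state came out 0.10 Å too long, which counts as a hit. On the bond that carbon gives up, the forecast of 1.45 Å for C2-H2 came out 0.07 Å too long, which counts as a hit. On where the saddle point sits along the path, the blind forecast that the transition state would be late does not hold: this is a central transition state.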